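Bonds to make and break in `C[C:9](=[O:1])/[CH:8]=[CH:6]\[O:5][C:4](=O)c1ccccc1>>C/[C:9]([O:1][C:4](=O)c1ccccc1)=[CH:8]/[CH:6]=[O:5]`: make O1-C4, break O5-C4. As drawn, from left to right, this step is a 1,5-shift of an acyl group between the two oxygens of an enol ester of a 1,3-dicarbonyl compound. Left side first, for my own later reading. C9 is a ketone carbon: it carries a methyl group, a double bond to O1 and a single bond to C8. C8 and C6 each bear one hydrogen and are joined by a carbon-carbon double bond, with C9 and O5 cis across it as drawn. O5 is the enol oxygen, singly bonded to C6 and to C4. C4 is the ester carbon: besides O5 it holds a carbonyl oxygen that has no label, and a phenyl group.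

The two bonds at C4 are not the whole change. Along the chain from O1 to O5, the bond orders alternate. O1-C9 drops to a single bond, C9-C8 rises to a double bond, C8-C6 drops to a single bond, and C6-O5 rises to a double bond. Untouched: the phenyl group and the unlabelled carbonyl oxygen on C4, the methyl group on C9, and the hydrogens on C8 and C6.

New on the right side: O1 is now the ester oxygen, bonded to C9 and C4. C6 is now an aldehyde carbon with O5 as its carbonyl oxygen. C9 is now an enol carbon, and O1 and C6 stand cis across the C9-C8 double bond as drawn.

Counted from the reactant at its lowest located minimum; in this class one molecule passes through the saddle point; all at B3LYP-D3(BJ)/def2-SVP in the gas phase, the geometries and harmonic frequencies too. The energy that vibrations keep at absolute zero, the zero-point energy, differs between starting point and saddle point: that difference is added. In electronic energy 19.5 kcal/mol, with zero-point energy 18.4 kcal/mol: this reaction's correction comes to -1.1 kcal/mol. 213 reactions of the class are counted: their median correction is -0.5 kcal/mol, and four of five run from -0.9 kcal/mol to -0.3 kcal/mol. Among these reactions a correction of -0.5 kcal/mol brought the electronic barrier to the one with zero-point energy, within a margin of 0.4 kcal/mol, in at least four cases in five. Here: 19.5 kcal/mol less 0.5 kcal/mol leaves 19.0 kcal/mol, against 18.4 kcal/mol computed: 0.6 kcal/mol apart, outside the margin.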